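A: Bonds to break, read from `O=[S@:7]1[O:4][CH2:6][CH:9]=[CH:5][C@@H:2]1c1ccccc1Cl>>O=[S:7]=[O:4].Clc1ccccc1/[CH:2]=[CH:5]\[CH:9]=[CH2:6]`: C2-S7 and C6-O4. No new pair of atoms is joined. In the drawing C2-C5 rises to a double bond, C9-C6 rises to a double bond, O4-S7 rises to a double bond, and C5-C9 drops to a single bond.

B: Walk me round the ring on the left.

A: It has six atoms: S7, O4, C6, C9, C5 and C2, closed by the bond from C2 back to S7. S7 also carries a doubly bonded oxygen outside the ring, C6 is a methylene carbon, C9 and C5 share the ring's double bond, and C2 holds one hydrogen and the chlorophenyl group.

B: And on the right?

A: Sulfur dioxide, `O=[S:7]=[O:4]`, with O4 as one of its two oxygens, and the diene `[CH2:6]=[CH:9]/[CH:5]=[CH:2]\c1ccccc1Cl`, whose chain runs C2, C5, C9, C6 with the chlorophenyl group still on C2.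

B: Name the step.

A: The step drawn here, read from left to right, is a retro-hetero-Diels-Alder loss of sulfur dioxide from a sultine to a diene.

B: Both breaking bonds sit in the ring, and S7 leaves with O4. On what footing do we count the numbers?

A: Energies are given in electronic energy at B3LYP-D3(BJ)/def2-SVP in the gas phase, unless something else is named, and a barrier is counted from the minimum at the reactant end of the path. The bond orders are of Wiberg's kind, in the IAO basis.

B: Then take C2-S7 and C6-O4. Where do they stand at a point on the way up?

A: At 24% of the stretch of the path in which the bonds change the electronic energy at B3LYP-D3(BJ)/def2-SVP in the gas phase is 9.7 kcal/mol above the minimum at the reactant end of the path, with C2-S7 at 2.16 Å (bond order 0.61), C6-O4 at 1.46 Å (0.90).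

B: Where does the transition state lie?

A: The transition state comes at 55% of the stretch of the path in which the bonds change. The reacting atoms there form a ring of six atoms, endo in shape.

B: How high is it?

A: The calculation finds a barrier in electronic energy above the minimum at the reactant end of the path at B3LYP-D3(BJ)/def2-SVP in the gas phase that comes to 23.2 kcal/mol. Beside it stands a barrier in electronic energy above the minimum at the reactant end of the path at ωB97M-V/def2-TZVP//B3LYP-D3(BJ)/def2-SVP in the gas phase that comes to 29.9 kcal/mol.

B: How far have the bond changes come at that saddle point?

A: Judged by how far the bond changes have come at the transition state, 57% on average (under 40% early, over 60% late), the transition state is central; the per cent of the stretch says where it lies on the way, which is another measure. Along the path the bonds change in one stage.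

B: Where do C2-S7 and C6-O4 stand when the stretch runs out?

A: At 100% of the stretch of the path in which the bonds change the electronic energy at B3LYP-D3(BJ)/def2-SVP in the gas phase is 13.2 kcal/mol above the minimum at the reactant end of the path, with C2-S7 at 2.77 Å (bond order 0.07), C6-O4 at 2.57 Å (0.05). At 100% of that stretch the path is not yet at its end: the energy there lies 4.2 kcal/mol above the minimum at the product end of the path. The step as drawn carries a 9.0 kcal/mol reaction energy in electronic energy between the minima at the two ends of the path at B3LYP-D3(BJ)/def2-SVP in the gas phase.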